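`C=C[N:1]=[N+:4]=[N-:8].C1COC(C[C:5]#[CH:7])O1>>C=C[n:1]1[n:4][n:8][cH:7][c:5]1CC1OCCO1`

`C=C[N:1]=[N+:4]=[N-:8].FC(F)(F)C[C:5]#[CH:7]>>C=C[n:1]1[n:4][n:8][cH:7][c:5]1CC(F)(F)F`

The two reactions shown share their class: either one, taken from left to right as drawn, is a 1,3-dipolar cycloaddition of an azide to an alkyne.

The single change between the two structures lies in the alkyne: the 1,3-dioxolan-2-yl member carries a 1,3-dioxolan-2-yl group where the trifluoromethyl member carries a trifluoromethyl group. On the left-hand side of each reaction stand two molecules: vinyl azide, with the nitrogen chain N1, N4, N8 and the vinyl group on N1, and a terminal alkyne, with the triple bond C5-C7 and a hydrogen on C7. On the right-hand side stands one molecule, a triazole whose ring of five atoms runs N1, N4, N8, C7, C5. Two new bonds close that ring: N1-C5 forms and N8-C7 forms. As drawn, no atom is lost and no pair of bonded atoms comes apart. C5-C7, a triple bond on the left-hand side, is a ring bond on the right-hand side; N4-N8 is a ring bond there as well, and the formal charges on N4 and N8 are gone. The changed group stands on neither C5 nor any other atom whose bonds change. On each side it is bonded to the methylene carbon attached to C5, so one carbon separates the two. The 1,3-dioxolan-2-yl group is attached through the ring carbon bearing both oxygens, the trifluoromethyl group through the carbon bearing the three fluorines.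

Right-hand side less left-hand side, taken between the separate, relaxed molecules of the two sides: that is either member's reaction energy; reaction energies are ranked with their signs, the more negative being the lower, and not ranked at 1.0 kcal/mol or less apart; the level B3LYP-D3(BJ)/def2-SVP and electronic energy are common to the four reaction energies; the structures of reactants and products were optimised once, in the gas phase, and both media use them. Taken in the gas phase, the reaction energy is -75.0 kcal/mol in the 1,3-dioxolan-2-yl member's case and -72.3 kcal/mol in the trifluoromethyl member's; the 1,3-dioxolan-2-yl member's reaction energy is the lower of the two, by 2.7 kcal/mol. For the reaction energy in a conductor-like polarizable continuum model of toluene the calculation returns -75.5 kcal/mol for the 1,3-dioxolan-2-yl member and -73.2 kcal/mol for the trifluoromethyl member; the two differ by 2.3 kcal/mol, with the 1,3-dioxolan-2-yl member the lower. The trifluoromethyl member's reaction energy less the 1,3-dioxolan-2-yl member's equals the energy of an exchange on paper, in which the trifluoromethyl member's reaction runs forwards and the 1,3-dioxolan-2-yl member's backwards. The 1,3-dioxolan-2-yl member's reaction energy shifts by -0.5 kcal/mol between the gas phase and the conductor-like model of toluene; the trifluoromethyl member's shifts by -0.9 kcal/mol; with its sign, the difference is +2.7 kcal/mol before and +2.3 kcal/mol after the change, 0.4 kcal/mol apart. In this class, where 420 pairs of 327 reactions are counted, the median sizes are 0.6 kcal/mol for the shift of a reaction energy and 0.2 kcal/mol for the change of a difference; in eight pairs out of ten the change stays at 0.6 kcal/mol or less; 264 pairs can be ranked in the gas phase, and in the conductor-like model of toluene the ranking is unchanged in 237, reversed in none and lost, as too close, in 27; that count includes this pair. On a further pair from this class, take the difference as it stands in the gas phase and use that value in the conductor-like model of toluene: eight pairs out of ten stay within 0.6 kcal/mol; the lower member stays the lower in 237 of 264 pairs that can be ranked; single reaction energies are shifted at least twice as much, 0.6 kcal/mol against 0.2 kcal/mol in the median; the accuracy of the continuum model is not what these counts test. Carried over unchanged, this pair's difference would be off by 0.4 kcal/mol, within the 0.6 kcal/mol allowed; and the 1,3-dioxolan-2-yl member keeps the lower reaction energy from the gas phase to the conductor-like model of toluene.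

How often such an estimate holds was counted on some computed cases of the class; for further cases it may hold less often.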